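How high is the barrier when this bicycle throws out its nitrogen, and how far does that figure differ from one calculation to the next?

Let us start from the reaction as drawn: `CC[C@H]1[C@H](C=O)[C@@:1]2(C)[N:4]=[CH:5][C@@H:3]1[N:9]=[N:7]2>>CC[C@H]1[C@H](C=O)[C:1](C)=[N:4][CH:5]=[CH:3]1.[N:9]#[N:7]`. Take the reactant atom by atom. C1 is a quaternary bridgehead: it carries a methyl group, and its three ring neighbours are N4, N7 and a ring carbon that bears the formyl group. C3 is the other bridgehead: it carries one hydrogen, and its ring neighbours are C5, N9 and a ring carbon that bears the ethyl group. The formyl group therefore sits next to C1 and the ethyl group next to C3, and neither stands on a reacting atom. Three bridges of two atoms each join C1 and C3: the nitrogen-nitrogen double bond N7-N9, the carbon-nitrogen double bond C5-N4, and the saturated pair of carbons that holds the formyl and ethyl groups. Each ring of the bicycle has six members as drawn.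

Now compare the two sides. The product side shows one six-membered ring and a molecule of dinitrogen, so the N7-N9 bridge has to leave. C1-N7 breaks and N9-C3 breaks, and these are the two bonds that break. No new bond closes between atoms that were apart. The remaining bonds change order. N7-N9 gains order and ends as the triple bond of dinitrogen. In the ring left behind, C1-N4 rises to a double bond, C3-C5 rises to a double bond, and C5-N4 drops to a single bond. The chain C1, N4, C5, C3 carries one double bond in its middle in the reactant and one at each end in the product. No bond changes at the carbons that bear the formyl and ethyl groups, and both stay stereocentres as drawn, while C1 and C3 cease to be stereocentres.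

How high is the step that does all of this?

Energies are electronic, at B3LYP-D3(BJ)/def2-SVP; the barrier is counted from the minimum at the reactant end of the path; each number in a solvent rests on single points at the gas-phase geometries and is set against the gas phase; 0.5 kcal/mol or less counts as about the same. The calculation finds for this step a barrier of 7.6 kcal/mol in the gas phase. In acetonitrile the conductor-like model raises the barrier by 1.8 kcal/mol and SMD raises it by 2.2 kcal/mol. In toluene the conductor-like model raises the barrier by 1.0 kcal/mol and SMD raises it by 1.0 kcal/mol. In the conductor-like model the barrier comes out 0.8 kcal/mol higher in acetonitrile than in toluene. Charges are IAO charges. The labelled atoms are the bridgeheads C1 and C3, the ring atoms N4 and C5, and the departing N7 and N9: at them C1-N7 and N9-C3 break, N7-N9 gains order, C1-N4 and C3-C5 rise to double bonds, and C5-N4 drops to a single bond. Signs aside, the labelled atoms bear about as much charge at the transition state as at the reactant end of the path. Take 100 steps computed alike whose labelled atoms bear about as much charge, signs aside, at the transition state: acetonitrile in the conductor-like model lowers the barrier in 51 of them, leaves it about the same in 33 and raises it in 16; this step is among the 16 with the higher barrier; in SMD acetonitrile raises this step's barrier.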